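Both reactions start from one azide, `[N-:2]=[N+:9]=[N:4]c1ccccc1Cl`, whose aryl ring stands on N4, and chlorine sits on the ring carbon next to the one bearing N4. The whole change lies in the alkyne partner. One case is `Clc1ccccc1[N:4]=[N+:9]=[N-:2].FC(F)C[C:6]#[CH:5]>>FC(F)C[c:6]1[n:4](-c2ccccc2Cl)[n:9][n:2][cH:5]1`, and the other is `Clc1ccccc1[N:4]=[N+:9]=[N-:2].FC(F)(F)OC[C:6]#[CH:5]>>FC(F)(F)OC[c:6]1[n:4](-c2ccccc2Cl)[n:9][n:2][cH:5]1`. In each, two bonds form, N4-C6 and N2-C5. C5 is the terminal alkyne carbon and bears hydrogen. C6 is the inner alkyne carbon and bears a methylene group. That methylene carries the difluoromethyl group in one member and the trifluoromethoxy group in the other. The varied group stands not on an atom that gains a bond but on a neighbour of one, for the methylene lies between it and C6.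

From these structures both groups would be expected to act through the saturated carbon by induction alone. The forecaster reasoned that this pull should lower the alkyne orbitals and ease the barrier slightly. The forecaster expected the trifluoromethoxy group to withdraw somewhat more strongly than the difluoromethyl group. The forecaster thought that three fluorines and an oxygen on the methylene would outweigh two fluorines set farther from the alkyne, a partly mistaken premise, for only the oxygen is on the methylene and the trifluoromethoxy fluorines lie farther from the alkyne than the difluoromethyl ones. The forecaster concluded that the trifluoromethoxy member would have a very slightly lower barrier and that the two barriers would count as the same.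

The setting, unless another is named: electronic energy, ωB97M-V/def2-TZVP//B3LYP-D3(BJ)/def2-SVP, the gas phase, with a barrier measured from the separated molecules. The blind forecast that the two barriers would come out about the same does not hold: the barrier in electronic energy above the separated molecules at ωB97M-V/def2-TZVP//B3LYP-D3(BJ)/def2-SVP in the gas phase for the difluoromethyl member, 17.4 kcal/mol, is higher than that for the trifluoromethoxy member, 15.2 kcal/mol. As to the size of the gap, the blind forecast of 0.4 kcal/mol for the gap between the two barriers in electronic energy above the separated molecules at ωB97M-V/def2-TZVP//B3LYP-D3(BJ)/def2-SVP in the gas phase came out 1.8 kcal/mol too small. Set member against member, the barrier in electronic energy above the separated molecules at ωB97M-V/def2-TZVP//B3LYP-D3(BJ)/def2-SVP in the gas phase of the difluoromethyl member lies 2.2 kcal/mol above that of the trifluoromethoxy member.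

The charges are IAO charges and the bond orders are of Wiberg's kind, in the IAO basis, at B3LYP-D3(BJ)/def2-SVP. Turning to the transition states, the transition state is early in both members. Across the azide nitrogens and both forming bonds, the two members are about the same in the mean share of their change in bond order that the two forming bonds have made, the charge on N4, the charge on N2 and the synchronicity, all at the transition state.

The alkyne carbons come next. The methylene stands on C6, and N4-C6 is the bond to ask about here. At that atom, the charge on C6 at the transition state of the difluoromethyl member, -0.01 e, is more positive than that at the transition state of the trifluoromethoxy member, -0.04 e. The partner bond N2-C5 ends on the terminal carbon. On C5, the charge on C5 at the transition state of the difluoromethyl member, -0.22 e, is more negative than that at the transition state of the trifluoromethoxy member, -0.19 e.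

The step ends in the five-membered rings `FC(F)Cc1cnnn1-c1ccccc1Cl` and `FC(F)(F)OCc1cnnn1-c1ccccc1Cl`. For the step as a whole, the reaction energy in electronic energy between the separate, relaxed molecules of the two sides at ωB97M-V/def2-TZVP//B3LYP-D3(BJ)/def2-SVP in the gas phase for the difluoromethyl member, -74.3 kcal/mol, is higher than that for the trifluoromethoxy member, -76.6 kcal/mol. Returning to the barriers, the barrier in electronic energy above the separated molecules at B3LYP-D3(BJ)/def2-SVP in the gas phase for the difluoromethyl member, 12.5 kcal/mol, is higher than that for the trifluoromethoxy member, 9.8 kcal/mol.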